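Bonds to make and break, read straight off the drawing: `CC(C)C[C:2]([C:7](C)=[O:1])=[C:9]=[O:6].CO[C:3]#[CH:8]>>CO[c:3]1[c:9](=[O:6])[c:2](CC(C)C)[c:7](C)[o:1][cH:8]1`. The step drawn here, read from left to right, is a [4+2] cycloaddition of an alpha-oxoketene with an alkyne to a 4H-pyran-4-one.

Two bonds form, O1-C8 and C9-C3, and no pair of atoms bonded on the left ends up apart on the right. The ketene partner is `C[C:7](=[O:1])[C:2](=[C:9]=[O:6])CC(C)C`. Its reacting stretch runs O1, C7, C2, C9: O1 is the acetyl oxygen, C7 the acetyl carbon with its methyl group, C2 the ketene carbon with the isobutyl group, and C9 the ketene's carbonyl carbon. The alkyne partner is `[CH:8]#[C:3]OC`, methoxyacetylene, with the methoxy group on C3 and the terminal hydrogen on C8. The product is `CO[c:3]1[cH:8][o:1][c:7](C)[c:2](CC(C)C)[c:9]1=[O:6]`, a single molecule with a six-membered ring made of O1, C8, C3, C9, C2 and C7. The ring oxygen is O1, and the ring carbonyl carbon is C9. O1-C7 drops to a single bond. C2-C9 drops to a single bond as well. C7-C2 rises to a double bond, and the triple bond C8-C3 becomes a ring double bond. The new bonds put the methoxy-bearing C3 on the carbonyl carbon C9, and the hydrogen-bearing C8 on the oxygen O1.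

In this class two molecules become one; the level is B3LYP-D3(BJ)/def2-SVP in the gas phase, for geometries and harmonic frequencies too; for both reaction energies the reactant side's energy is taken off the product side's: a difference between the separate, relaxed molecules of the two sides. This step's reaction energy: -67.4 kcal/mol in electronic energy, -61.9 kcal/mol with zero-point energy; the correction is +5.5 kcal/mol. The correction is a change in zero-point energy, the energy that every vibration keeps even at absolute zero: where two molecules join, part of their translation and rotation turns into new vibrations, which add to the product side's zero-point energy. For the 22,029 computed steps of whatever class in which two molecules become one, the largest with 28 non-hydrogen atoms, the median correction is +4.5 kcal/mol, four in five from +3.4 kcal/mol to +5.6 kcal/mol; for a step whose class is not counted, that gives: electronic reaction energy plus 4.5 kcal/mol, margin 1.1 kcal/mol. That count is mostly of cycloadditions, though, and a whole class of any kind can lie outside its margin. Within the class, over 277 counted steps, the correction has its median at +5.6 kcal/mol; +5.1 kcal/mol to +6.2 kcal/mol holds four of five; this step lies inside that range. The class's rule gives a further step's reaction energy with zero-point energy as its electronic reaction energy plus 5.6 kcal/mol, give or take 0.6 kcal/mol, that range's farthest reach from its median; it is the correction's spread that the margin measures: how accurate the reaction energy is at this level is another matter. Here the rule by the count of molecules yields -62.9 kcal/mol and the calculation -61.9 kcal/mol: a gap of 1.0 kcal/mol, inside that rule's margin of 1.1 kcal/mol. The class's rule, worked likewise: -67.4 kcal/mol plus 5.6 kcal/mol gives -61.8 kcal/mol, 0.1 kcal/mol from the computed -61.9 kcal/mol, inside the class's margin of 0.6 kcal/mol; here the class's rule comes nearer.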